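Two bonds have to be made and one broken in the step `C/[CH:6]=[C:2](\N)[CH:3](C)[C:9](N)=O>>C[CH:6]1[C:2](N)([C:9](N)=O)[CH:3]1C`: C3-C6 and C9-C2 form, and C3-C9 breaks. By its class are meant the steps of two public data sets, computed anew, that share its pattern of bonds formed, broken and changed in order between the same elements. The reactant is an open-chain enamine with an amide group on its saturated end. C6 and C2 are joined by a carbon-carbon double bond. C6 bears a methyl group and one hydrogen, and C2 bears an amino group and is bonded to C3. C3 is a saturated carbon with one hydrogen and a methyl group, and its fourth bond goes to C9. C9 is the carbonyl carbon of a primary amide group, with a carbonyl oxygen and an unsubstituted nitrogen. C2, C3 and C6 thus make up a three-carbon unit, with C2 in the middle and C3 and C6 at its ends. The amide group changes its carbon within that unit: C3-C9 breaks, C9-C2 forms, and the group passes from C3 to the adjacent C2. C3-C6 joins the two ends of the unit. C2-C6 drops to a single bond. C2 stays bonded to C3 throughout, and no hydrogen changes its atom. Reactant and product are neutral isomers, and neither carries a formal charge on any atom. At the saddle point the reacting atoms form a ring of four atoms. The product is a cyclopropane with C2, C3 and C6 as its ring atoms: C2 now bears the amino group and the amide group, and C3 and C6 each bear a methyl group and one hydrogen.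

Counted from the minimum at the reactant end of the path: electronic energies, gas phase, geometries from B3LYP-D3(BJ)/def2-SVP throughout. This step's barrier reads 86.5 kcal/mol at B3LYP/def2-SVP and 86.6 kcal/mol at B3LYP-D3(BJ)/def2-SVP, a move by +0.1 kcal/mol. Its class, 256 steps computed alike, has a median of -0.5 kcal/mol for that change, with eight of ten from -1.8 kcal/mol to +0.2 kcal/mol: this step lies inside that span. A small median move, -0.5 kcal/mol: what counts on a next step of this class computed alike is the allowance, 1.3 kcal/mol around the barrier at B3LYP/def2-SVP with the median added: it held in eight of ten or more of these steps. For this step too the sum came within the allowance: 86.0 kcal/mol, 0.6 kcal/mol from its barrier at B3LYP-D3(BJ)/def2-SVP; with nothing added the two barriers lie 0.1 kcal/mol apart; this step is one of the 256 steps counted.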